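`O=[CH:6]O.[H]/[N:8]=[C:2](\O)[N:4]=[C:7]=C>>C=[C:7](/[N:4]=[C:2](/O)[NH2:8])[C:6](=O)O` is the first reaction, and `[O:1]=[C:5]=[CH2:13].C[NH:3][N+:10]#[C-:14]>>C[NH:3][C:5](=[O:1])[CH2:13][C:14]#[N:10]` is the second reaction. I read both the way I read any scheme a colleague hands me: what goes in, which atoms find each other, and what the product carries that the starting materials did not.

The first reaction starts from formic acid, `O=[CH:6]O`. Its carbon C6 holds a double-bonded oxygen, a hydroxyl group and the hydrogen H6. The partner is a ketenimine, `[H]/[N:8]=[C:2](\O)[N:4]=[C:7]=C`. Here N4, C7 and a terminal methylene carbon sit in a row of two cumulated double bonds, with C7 in the middle. N4 is tied on its other side to C2. C2 carries a hydroxyl group and a double bond to the imine nitrogen N8, which has one hydrogen of its own.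

Two bonds form and one breaks. C6-C7 forms, which puts the acid carbon on the middle carbon of the cumulated system. N8-H6 forms, and C6-H6 breaks: the hydrogen leaves the formyl carbon and ends on the imine nitrogen. The chain between the two ends rearranges along the way. C7-N4 drops to a single bond, C2-N4 rises to a double bond, and C2-N8 drops to a single bond. At the saddle point the reacting atoms C6, C7, N4, C2, N8 and H6 form a ring of six atoms. The product `C=[C:7](/[N:4]=[C:2](/O)[NH2:8])[C:6](=O)O` has a carboxylic acid group on C7, which was not there at the start; formic acid has become a substituent. C7 keeps its double bond to the methylene carbon, and N8 is now an amino group with two hydrogens. How high is the climb to the ring?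

Each barrier is counted from the separated molecules; all stand at ωB97M-V/def2-TZVP on geometries from B3LYP-D3(BJ)/def2-SVP in the gas phase. A frequency calculation at B3LYP-D3(BJ)/def2-SVP gives the zero-point and thermal terms; the temperature is 298.15 K. From electronic energy to free energy, the first reaction's barrier in kcal/mol reads 29.8 (electronic energy), 28.8 (zero-point energy added), 27.9 (enthalpy), 42.2 (free energy, harmonic, 1 atm), 39.8 (free energy, low modes after Grimme, 1 M).

The second reaction starts from ketene, `[O:1]=[C:5]=[CH2:13]`: O1, C5 and the methylene carbon C13 in a row, again two cumulated double bonds, with C5 in the middle. Its partner is an isocyanide that hangs on a nitrogen, `C[NH:3][N+:10]#[C-:14]`. N3 carries a methyl group and one hydrogen and is bonded to N10. N10 bears the positive formal charge, and its triple bond runs to C14, which bears the negative one.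

Again two bonds form and one breaks. C13-C14 forms, joining the isocyanide carbon to the methylene end of ketene. N3-C5 forms, and N3-N10 breaks: the methylamino group lets go of the isocyanide nitrogen and lands on the carbonyl carbon. C13-C5 drops to a single bond. In the product `C[NH:3][C:5](=[O:1])[CH2:13][C:14]#[N:10]` the atoms N3, C5 and O1 make up an amide group. C13 is a saturated methylene between the amide and a cyano group made of C14 and N10, and both formal charges are gone. Every hydrogen sits on the atom it started on: two on C13, one on N3, three on the methyl group. What does the calculation make of the climb here?

From electronic energy to free energy, the second reaction's barrier in kcal/mol reads 24.9 (electronic energy), 27.1 (zero-point energy added), 25.9 (enthalpy), 38.5 (free energy, harmonic, 1 atm), 36.8 (free energy, low modes after Grimme, 1 M). At 298.15 K a move of the standard state from 1 atm to 1 M takes 1.9 kcal/mol (RT ln 24.46) off both free-energy barriers: two molecules become one saddle point in each reaction. Apart from the standard state, the last step moves the first reaction's barrier by -0.5 and the second's by +0.2 kcal/mol: the low modes' treatment after Grimme.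

Set next to each other, the drawings have things in common. Each reaction uses a molecule with two cumulated double bonds, a ketenimine in one case and ketene in the other. Each makes one new carbon-carbon bond and one new bond to nitrogen, while one old bond is given up. What moves is different: a single hydrogen in one, a whole methylamino group in the other. The bond given up joins carbon and hydrogen in the first reaction and two nitrogens in the second. The new carbon-carbon bond ends at the middle carbon of the cumulated system in the first reaction and at its terminal carbon in the second. The partners of the first reaction are drawn neutral at every atom, while the isocyanide of the second carries two formal charges that the product has shed. The products differ as well: an unsaturated acid with an amino group on one side, a saturated cyano amide on the other. For the acid addition and the ketene addition, one or more of the bonds that form or break in the first reaction end at a hydrogen atom, in the second reaction none does; both start from two molecules and end as one.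

For the formic acid addition, among the 138 reactions from two molecules, where a hydrogen goes from carbon to nitrogen, the zero-point step has a median of -0.6 and its first and last tenth at -1.5 and +0.2 kcal/mol: the first reaction's, -1.0 kcal/mol, lies between these two tenths. For the ketene and the isocyanide, among the 528 reactions from two molecules with no hydrogen among the atoms whose bonds form or break the zero-point step has a median of +1.4 and its first and last tenth at +0.3 and +2.2 kcal/mol: the second reaction's, +2.2 kcal/mol, lies just at the last of these two tenths. With the hydrogen transfer on one side and the methylamino transfer on the other, zero-point energy shifts the first reaction's barrier by -1.0 and the second reaction's by +2.2 kcal/mol; 3.2 kcal/mol lies between the two steps, and the lower one is the first reaction's. C6-H6 breaks in the ring of six atoms, and in the calculated frequencies the first reaction has six modes above 2,500 cm-1 in the two separate molecules and five at the saddle point; the second has six and six; in both the first count equals the number of bonds to hydrogen atoms. Sorted into the stretches of bonds to hydrogen and the rest, the modes above 2,500 cm-1 move the first reaction's barrier by -4.4 and the second reaction's by 0.0 kcal/mol: the first reaction's part is the lower by 4.4 kcal/mol; all other modes together move them by +3.4 and +2.2 kcal/mol. For a hydrogen transfer set beside a transfer of another group, the zero-point step is the lower where a hydrogen is among the atoms whose bonds form or break, as in 72 of 100 pairs of this kind. The modes above 2,500 cm-1 are the stretches of the bonds to hydrogen; where such a bond is breaking at the saddle point its stretch is no vibration there but the motion over the barrier, which carries no zero-point energy: so the barrier with zero-point energy falls. For the acid adding to the ketenimine and the isocyanide adding to ketene, in electronic energy the first reaction's barrier is the higher by 4.9 kcal/mol, in free energy (low modes after Grimme, 1 M) by 3.0 kcal/mol: the gap has shrunk by 1.9 kcal/mol.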